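Two molecules meet here. In the nitrile imine `[CH:7]#[N+:2][N-:3]c1ccccc1` the chain of reacting atoms runs C7, N2, N3. C7 carries one hydrogen as its only substituent. N2, in the middle of the chain, carries the formal positive charge and has no substituent. N3 carries the formal negative charge and the phenyl ring, so the phenyl ring stands directly on a reacting atom. In the alkene `[CH2:6]=[CH:4]CC#N` the double bond joins C4 and C6. C6 is a methylene end. C4 carries one hydrogen and a cyanomethyl group, so the cyano group stands one carbon away from C4, joined through a methylene link. The whole change as drawn is `c1ccc([N-:3][N+:2]#[CH:7])cc1.N#CC[CH:4]=[CH2:6]>>N#CC[C@H:4]1[CH:7]=[N:2][N:3](c2ccccc2)[CH2:6]1`.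

The step drawn here, read from left to right, is a 1,3-dipolar cycloaddition of a nitrile imine to an alkene.

Two bonds form, C7-C4 and N3-C6. C7 and N3 are the ends of the chain, C4 and C6 the ends of the double bond, so a five-membered ring closes, made of C4, C7, N2, N3 and C6. C4-C6 drops to a single bond. C7-N2 is drawn triple on the left and double in the product `N#CC[C@H:4]1[CH:7]=[N:2][N:3](c2ccccc2)[CH2:6]1`. The phenyl ring stays on N3 and the cyanomethyl group on C4, and C4 is drawn as a stereocentre in the product.

For the numbers that come next, two conventions apply. The level is B3LYP-D3(BJ)/def2-SVP in the gas phase, the energies are given in electronic energy and a barrier is counted from the complex of the two partners, unless something else is named. By bond order is meant the Wiberg bond order in the IAO basis.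

The pairs to watch along the path are C7 with C4 and N3 with C6. In the calculation, the point at 3% of the stretch of the path in which the bonds change has an electronic energy at B3LYP-D3(BJ)/def2-SVP in the gas phase of 5.9 kcal/mol above the complex of the two partners, with 2.72 Å for C7-C4 (bond order 0.06), 2.66 Å for N3-C6 (0.06).

Where does the transition state lie? The transition state lies at 32% of the stretch of the path in which the bonds change. How far have the two forming bonds come there? Early or late is judged here by the bond orders: on average the two forming bonds have come 24% of their way at the transition state (early under 40%, late over 60%), which makes it early; the place on the way, in per cent of the stretch, is a second measure. How high is it? The calculation gives a 9.8 kcal/mol barrier at B3LYP-D3(BJ)/def2-SVP in the gas phase, in electronic energy, above the complex of the two partners. Beside it stands a 12.1 kcal/mol barrier at ωB97M-V/def2-TZVP//B3LYP-D3(BJ)/def2-SVP in the gas phase, in electronic energy, above the complex of the two partners. The path has a single stage.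

Beyond the transition state, the atoms to look at are again C7 and C4, N3 and C6. Here, the point at 49% of the stretch of the path in which the bonds change has an electronic energy at B3LYP-D3(BJ)/def2-SVP in the gas phase of 5.7 kcal/mol above the complex of the two partners, with 2.04 Å for C7-C4 (bond order 0.53), 2.27 Å for N3-C6 (0.40).

From the point at 49% of that stretch the energy has 61.8 kcal/mol yet to fall to the minimum at the product end of the path. The step has a reaction energy of -56.1 kcal/mol at B3LYP-D3(BJ)/def2-SVP in the gas phase, in electronic energy, between the minima at the two ends of the path.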